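Two five-membered rings differ in one group. The first is `C[Si](C)(C)C[n:7]1[n:8][c:2](C)[o:5][c:4]1=O`, the second `COc1ccccc1-[n:7]1[n:8][c:2](C)[o:5][c:4]1=O`. In both, the ring runs N7, N8, C2, O5, C4 and back to N7, with a methyl group on C2 and an exocyclic carbonyl oxygen on C4. The group that changes stands on N7: a methylene end carrying trimethylsilyl in the (trimethylsilyl)methyl member, and a ring carbon of the 2-methoxyphenyl group in the other. That places it directly on an atom that loses a bond.

The step as drawn for the first of them is `C[Si](C)(C)C[n:7]1[n:8][c:2](C)[o:5][c:4]1=O>>C[Si](C)(C)C[N-:7][N+:8]#[C:2]C.O=[C:4]=[O:5]`. C2-O5 breaks and N7-C4 breaks. Carbon dioxide leaves with C4 and O5, and the open fragment keeps a negative formal charge on N7 and a positive one on N8.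

What should such a group do to the barrier? The forecaster reasoned that N7 would acquire anionic character as the ring opened. It expected the lone pair of N7 to delocalize into the aryl pi system of the 2-methoxyphenyl member. It argued that the saturated carbon of the (trimethylsilyl)methyl group would offer no pi system to accept charge. It thought that the ortho methoxy twist and the conjugation already present in the reactant would erode much of the aryl advantage. The forecaster expected the 2-methoxyphenyl member to have the lower barrier, and it guessed a definite size for the gap.

The level is ωB97M-V/def2-TZVP//B3LYP-D3(BJ)/def2-SVP in the gas phase and the energies are given in electronic energy, unless something else is named; a barrier is counted from the reactant at its lowest located minimum. The blind forecast that the 2-methoxyphenyl member would have the lower barrier holds: the barrier in electronic energy above the reactant at its lowest located minimum at ωB97M-V/def2-TZVP//B3LYP-D3(BJ)/def2-SVP in the gas phase for the 2-methoxyphenyl member, 58.0 kcal/mol, is lower than that for the (trimethylsilyl)methyl member, 60.7 kcal/mol. In the calculation, the barrier in electronic energy above the reactant at its lowest located minimum at ωB97M-V/def2-TZVP//B3LYP-D3(BJ)/def2-SVP in the gas phase of the 2-methoxyphenyl member lies 2.7 kcal/mol below that of the (trimethylsilyl)methyl member. As to the size of that gap, the blind forecast of 3.0 kcal/mol for the gap by which the 2-methoxyphenyl member would lie below the other, both barriers taken in electronic energy above the reactant at its lowest located minimum at ωB97M-V/def2-TZVP//B3LYP-D3(BJ)/def2-SVP in the gas phase, came out 0.3 kcal/mol too large, which counts as a hit.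

What differs at the transition state? By bond order is meant the Wiberg bond order in the IAO basis, by charge the IAO charge, at B3LYP-D3(BJ)/def2-SVP. The group stands on N7. The next bond to ask about is N7-C4, the ring bond at that very atom. N7-C4 at the transition state of the (trimethylsilyl)methyl member, 1.66 Å, is shorter than that bond at the transition state of the 2-methoxyphenyl member, 1.72 Å. The other bond to ask about is C2-O5, the ring bond opposite N7. C2-O5 at the transition state of the (trimethylsilyl)methyl member, 2.48 Å, is longer than that bond at the transition state of the 2-methoxyphenyl member, 2.32 Å.

How do the two bonds stand within each member? Taking the members in turn, at the transition state of the (trimethylsilyl)methyl member, C2-O5 is further along than N7-C4. For the other, at the transition state of the 2-methoxyphenyl member, N7-C4 is less advanced than C2-O5. As for the place of the saddle point on the path, the transition state is late in both members.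

What of the charges on the reacting atoms? The two members are about the same in the charge on N7 and the charge on C4, all at the transition state. The atom that remains to look at is C2, which ends up bonded to N8 and to its methyl group alone. The charge on C2 at the transition state of the 2-methoxyphenyl member, 0.23 e, is more positive than that at the transition state of the (trimethylsilyl)methyl member, 0.20 e.

Where does the step end? Both members arrive at carbon dioxide and an open fragment, and the reaction energy in electronic energy between the separate, relaxed molecules of the two sides at ωB97M-V/def2-TZVP//B3LYP-D3(BJ)/def2-SVP in the gas phase for the (trimethylsilyl)methyl member, 54.5 kcal/mol, is higher than that for the 2-methoxyphenyl member, 49.8 kcal/mol.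

Does the barrier go along with the C2-O5 distance at the transition state?

In this pair the lower barrier in electronic energy above the reactant at its lowest located minimum at ωB97M-V/def2-TZVP//B3LYP-D3(BJ)/def2-SVP in the gas phase goes with the shorter C2-O5 distance at the transition state.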